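Problem: for the step `[H]/N=[CH:6]/[O:3][CH:2](N)[OH:9]>>N[CH:2]=[O:3].[H]/N=[CH:6]/[OH:9]`, how high is the barrier, and what is the reaction energy? The answer is wanted in the following convention. The energies are electronic energies at B3LYP-D3/TZVP in the gas phase, each side as the set optimised it, each molecule on its own: the energies and the saddle point come from the RGD1 data set, which assigned the saddle point to this reaction with a trained classifier and reports no path followed from it at a DFT level. Ours are the bond orders (Wiberg, IAO basis) and the IAO charges, at B3LYP-D3(BJ)/def2-SVP on the set's geometries.

Solution. Read the drawn structures. In the reactant, O3 links the imine carbon C6 to C2, and C2 also bears an amino group and the hydroxyl oxygen O9. The products are a formamide built on C2 and O3, and an imidic acid in which C6 holds O9. So C6-O9 forms, C6-O3 breaks and C2-O9 breaks. The hydrogen on O9 stays on O9. The four atoms C6, O3, C2 and O9 form a ring of four at the transition state.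

What would one estimate without a computer? The forecaster reasoned that a four-membered arrangement forces poor angles at both carbons, and that C6 would have to be partly bonded to two oxygens at once. It reasoned that the amino group on C2 should help O9 depart, and that the hydroxyl oxygen should be a poor nucleophile. The forecaster expected the amide carbonyl to make the products clearly favourable, so the breaking bond should be only moderately stretched and the forming bond still fairly long.

How far apart are the atoms at the saddle point? The calculation gives C6-O9 at 1.81 Å and C6-O3 at 1.56 Å and C2-O9 at 2.14 Å at the transition state. On the forming bond: the forecast of 2.00 Å for C6-O9 is 0.19 Å longer than the calculated value. On the breaking bond at C6: the forecast of 1.80 Å for C6-O3 is 0.24 Å longer than the calculated value. On how far each has come: C6-O9 stands at 43% of its change in bond order, and C6-O3 stands at 40% of its change in bond order. The bond at C2 differs: C2-O9 stands at 77% of its change in bond order.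

How high is the saddle point? The calculation gives a barrier of 55.2 kcal/mol above the reactant. On this height: the blind forecast of 37.0 kcal/mol for the barrier lies 18.2 kcal/mol under the calculated value. For the balance of the two sides the calculation gives a reaction energy that comes to -1.7 kcal/mol. For the back reaction it gives a reverse barrier above the separate products that comes to 56.9 kcal/mol.

The answer: a barrier of 55.2 kcal/mol above the reactant at B3LYP-D3/TZVP; a reaction energy of -1.7 kcal/mol at B3LYP-D3/TZVP.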